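Student: How close can somebody get to the transition state of this cyano shift by looking at the drawn structures alone?

Start with what the forecaster could see, and what was hidden. It saw the reactant `CC(O)(C#N)CC(=O)O` and the product `CC(=O)CC(O)(O)C#N`, or with labels on the reacting atoms `C[C:3](C[C:7](O)=[O:4])([C:9]#N)[OH:5]>>C[C:3](C[C:7](O)([OH:4])[C:9]#N)=[O:5]`. It was also told which bonds change, and at which level and in which medium the answer was wanted. It saw no energy, no distance and no bond order from the calculation.

The drawn structures say this much. The cyano carbon C9 sits on C3, which also carries the hydroxyl oxygen O5 with its hydrogen H5. One methylene group further on comes the acid carbon C7 with its carbonyl oxygen O4. In the step C3-C9 breaks and C7-C9 forms, while O5-H5 breaks and O4-H5 forms. C3-O5 rises to a double bond and C7-O4 drops to a single bond. The atoms H5, O5, C3, C9, C7 and O4 make a ring of six.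

Now the forecast. The forecaster reasoned that the cyano carbon would have to bridge two carbons at once, and it thought that such a bridge would be poorly bonded and costly. The forecaster argued that the acid group would give up its stabilisation, and it judged that the new ketone would not pay this back. The forecaster concluded that the transition state should be late. For the proton it expected the new bond to O4 to be only a little stretched. The old bond to O5 was expected to be long. From the awkward bridge and the unfavourable product the forecaster inferred that the barrier would be high.

We turn to the calculation, beginning with the proton. The hydroxyl bond starts with O5-H5 at 0.98 Å at the reactant end of the path. At the saddle point the calculation gives O5-H5 at 1.35 Å at the transition state. On this distance, the forecast of 1.42 Å for O5-H5 came out 0.07 Å too long, which counts as a hit. For the oxygen on the other side of the proton the calculation gives O4-H5 at 1.11 Å. On that distance, the forecast of 1.08 Å for O4-H5 came out 0.03 Å too short, which counts as a hit.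

Next the cyano carbon. The calculation places it between its two partners, with C3-C9 at 2.36 Å and C7-C9 at 2.37 Å.

How far has each bond come at that point? A word on the measures: the bond orders are of Wiberg's kind, in the IAO basis and the charges are IAO charges, at B3LYP-D3(BJ)/def2-SVP. By the calculation, C3-C9 has covered 79% of the way to its product bond order at the transition state, and C7-C9 has covered 20% of the way to its product bond order. For the two bonds to the proton, O5-H5 has covered 67% of the way to its product bond order, and O4-H5 has covered 65% of the way to its product bond order. The charges tell where the electrons of the migrating group stand: the calculation gives a charge of 0.09 e on C9 at the reactant end of the path and a charge of -0.32 e on C9 at the transition state. Over all four bonds, on average the four forming and breaking bonds stand at 58% of their change in bond order. On the position of the saddle point along the path, the blind forecast that the transition state would be late does not hold: this is a central transition state.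

What remains is the height of the barrier. The convention comes once: unless something else is named, an energy here is an electronic energy at ωB97M-V/def2-TZVP on geometries from B3LYP-D3(BJ)/def2-SVP in the gas phase, and a barrier is counted from the minimum at the reactant end of the path. Two other functionals on the same geometries can be set beside it. One calculation gives a 53.3 kcal/mol barrier in electronic energy above the minimum at the reactant end of the path at B3LYP-D3(BJ)/def2-SVP in the gas phase. Another gives a 57.3 kcal/mol barrier in electronic energy above the minimum at the reactant end of the path at M06-2X/def2-TZVP//B3LYP-D3(BJ)/def2-SVP in the gas phase. The third calculation gives a 55.3 kcal/mol barrier in electronic energy above the minimum at the reactant end of the path at ωB97M-V/def2-TZVP//B3LYP-D3(BJ)/def2-SVP in the gas phase. On the barrier, the blind forecast of 50.0 kcal/mol for the barrier in electronic energy above the minimum at the reactant end of the path at ωB97M-V/def2-TZVP//B3LYP-D3(BJ)/def2-SVP in the gas phase came out 5.3 kcal/mol too low.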